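As drawn in `CC[C:7]1=[CH:5][S:8][C:9](C)(C)[CH:3]=[CH:4]1>>CC/[C:7]([CH:5]=[S:8])=[CH:4]/[CH:3]=[C:9](C)C`, two methyl groups sit on C9, the saturated ring carbon bound to S8, and an ethyl group sits on C7, which is joined to C5 and C4. The reactant is a six-membered ring of one sulfur atom and five carbon atoms, with two carbon-carbon double bonds. C5, the other ring neighbour of S8, carries a hydrogen atom, as do C3 and C4, and C3 is the carbon neighbour of C9. The reaction opens this ring at sulfur: S8-C9 breaks. Around the ring, C7-C5 drops to a single bond and C3-C4 drops to a single bond. In the same step, S8-C5 rises to a double bond, C4-C7 rises to a double bond and C9-C3 rises to a double bond. The product is an open chain: S8 now ends it as a thiocarbonyl sulfur bound to C5 alone, and C9 is now an alkene carbon at the far end of a conjugated pair of carbon-carbon double bonds. Of this reaction's class 37 reactions are computed by us and summarised on a card (the numbers of one class's reactions, counted together); each is, as drawn, a six-electron ring opening of a 2H-thiopyran, in which the bond from sulfur to the saturated ring carbon breaks, to an open-chain thiocarbonyl compound with a cis middle double bond; these reactions all start from 2,2-dimethyl-2H-thiopyran, a 2,2-dimethyl-2H-thiopyran with one further group at position 3, 4, 5 or 6, or a 2H-thiopyran whose only group stands at position 6. A barrier counts from the minimum at the reactant end of the path; all energies are electronic, at ωB97M-V/def2-TZVP//B3LYP-D3(BJ)/def2-SVP in the gas phase. The card's barriers have a median of 31.6 kcal/mol; eight of ten lie between 30.2 kcal/mol and 32.4 kcal/mol. With each member left out in turn, the median of the others misses its barrier by 1.2 kcal/mol on the mean and comes within two kcal/mol for 89% of them. Made without this reaction, the estimate is 31.5 kcal/mol. Computed for this reaction itself, the barrier is 32.2 kcal/mol. This reaction's barrier falls inside the span of eight of ten of the card's barriers. The estimate came out 0.7 kcal/mol too low, a miss smaller than the card's mean error of 1.2 kcal/mol. At the saddle point, S8-C9: between 2.61 Å and 2.70 Å in eight of ten of the card's reactions, 2.65 Å by the card's estimate, 2.64 Å in the calculation.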